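A: The forecaster could see the two drawn structures, the list of bonds that change, the method and the medium. It could see no energy, no length and no bond order. The reactant is `C=[C:1]([C:9](=C)N)/[C:5](O)=[N:6]\C` and the product is `C=[C:1]=[C:5](O)[N:6](C)[C:9](=C)N`.

B: What do the drawings alone say?

A: In the reactant C9 is bonded to C1, and C9 carries an amino group and a methylene end. C5 carries the hydroxy group and is doubly bonded to N6, which carries the methyl group. In the product C9 is bonded to N6. C1-C9 breaks and C9-N6 forms. C5-C1 rises to a double bond and C5-N6 drops to a single bond. The four reacting atoms make a ring of four at the saddle point, and the product side is one molecule.

B: How did the forecaster reason from that?

A: The forecaster pictured a shift of a carbon group from one terminus of a three-atom unit to the other. It reasoned that a migration of this kind would be orbitally disfavoured. The forecaster pictured C9 bridging the two termini, and it expected both partial bonds to be stretched by about the same amount. It thought that the amino group on C9 and the lone pairs near C5 and N6 could support some charge separation in the bridged arrangement. The forecaster expected a demanding barrier all the same. It judged the transition state to be central, and it argued this from the near symmetry that it expected for the two partial bonds.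

B: Then the geometry. Where does C9 stand between its two partners?

A: The saddle point shows C9-N6 at 1.56 Å and C1-C9 at 1.85 Å at the transition state.

B: And how far has each bond changed? Say what the measure is.

A: Here bond orders are Wiberg bond orders in the IAO basis and charges are IAO charges, at B3LYP-D3(BJ)/def2-SVP on the data set's geometries. The calculation gives a bond order of 0.77 for C9-N6 at the transition state and a bond order of 0.58 for C1-C9. On each bond's share: C9-N6 has made 72% of its change in bond order, and C1-C9 has made 42% of its change in bond order. On the pair: the two forming and breaking bonds have made 57% of their change in bond order on average.

B: The other two bonds of the ring?

A: The calculation gives a bond order of 1.20 for C5-C1 and a bond order of 1.42 for C5-N6.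

B: Is there charge on the migrating carbon?

A: The calculation puts 0.24 e on C9, -0.17 e on C1 and -0.13 e on N6.

B: Now the energies. Whose are they, and by what convention?

A: On the convention: what follows is electronic energy at B3LYP-D3/TZVP in the gas phase wherever nothing else is named, with each barrier counted from the reactant as the data set optimised it on its own. The RGD1 data set gives the energies, at B3LYP-D3/TZVP; ours, on the set's geometries, are the bond orders and charges, at B3LYP-D3(BJ)/def2-SVP; the set assigned the saddle point to this reaction with a trained classifier, and it reports no path followed from it at a DFT level.

B: How high is the saddle point?

A: The calculation gives a barrier of 76.4 kcal/mol in electronic energy at B3LYP-D3/TZVP in the gas phase (above the reactant as the data set optimised it on its own).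

B: And the two sides against each other?

A: The calculation gives a reaction energy of 30.5 kcal/mol in electronic energy at B3LYP-D3/TZVP in the gas phase (between the molecules of the two sides, each as the data set optimised it on its own). For the way back it gives a reverse barrier in electronic energy at B3LYP-D3/TZVP in the gas phase (above the product as the data set optimised it on its own) that comes to 45.9 kcal/mol.

B: Then item by item. The barrier?

A: On the barrier: the blind forecast of 44.0 kcal/mol for the barrier in electronic energy at B3LYP-D3/TZVP in the gas phase (above the reactant as the data set optimised it on its own) came out 32.4 kcal/mol too low.

B: The new bond to nitrogen?

A: On C9-N6: the blind forecast of 2.05 Å for C9-N6 at the transition state came out 0.49 Å too long.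

B: The bond to C1?

A: On C1-C9: the forecast of 2.05 Å for C1-C9 came out 0.20 Å too long.

B: And the position of the transition state?

A: On its position: the blind forecast that the transition state would be central holds: the transition state is central.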